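The drawing puts an ethyl group and a methyl ester group on one reacting carbon, and a hydrogen and a cyanomethyl group on the two carbons of the other partner: `CC[C:4](C(=O)OC)=[N+:3]=[N-:9].N#CC[C:1]#[CH:7]>>CC[C@:4]1(C(=O)OC)[N:3]=[N:9][C:1](CC#N)=[CH:7]1`.

The step drawn here, read from left to right, is a 1,3-dipolar cycloaddition of a diazo compound to an alkyne.

What does each molecule on the left offer? In `CC[C:4](=[N+:3]=[N-:9])C(=O)OC`, C4 bears the ethyl and ester groups and is double-bonded to N3. N3 carries the positive formal charge, and its neighbour N9, at the end of the chain, carries the negative one. In `[CH:7]#[C:1]CC#N`, C1 and C7 share a triple bond. C7 is the terminal carbon and bears the hydrogen, while C1 bears the methylene group that links it to the cyano group.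

Which atoms find each other? Two bonds form: C4-C7, between the carbon of the diazo group and the terminal alkyne carbon, and N9-C1, between the end nitrogen and the substituted alkyne carbon.

What stands on the right? The product `CC[C@@:4]1(C(=O)OC)[CH:7]=[C:1](CC#N)[N:9]=[N:3]1` is a ring of five atoms, in the order C4, N3, N9, C1, C7, with no formal charges. C4-N3 drops to a single bond. C7-C1, a triple bond on the left, is a double bond here. C4 has four different groups on it, and the drawing gives it one configuration.

Electronic energies in the gas phase are used throughout; by reaction energy is meant the difference between the separate, relaxed molecules of the two sides; the geometries come from B3LYP-D3(BJ)/def2-SVP and stay the same at both levels.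

At B3LYP-D3(BJ)/def2-SVP this step's reaction energy is -49.1 kcal/mol; at ωB97M-V/def2-TZVP it is -52.3 kcal/mol: a shift of -3.2 kcal/mol.

Over 479 counted steps of this class, the same change of level shifts the reaction energy by -2.4 kcal/mol in the median, by -4.2 kcal/mol to -0.6 kcal/mol in eight of ten; this step, one of those counted, lies inside that span.

For a further step in this class, its reaction energy at B3LYP-D3(BJ)/def2-SVP less 2.4 kcal/mol stands for the one at ωB97M-V/def2-TZVP, usually to within 1.8 kcal/mol, as far as that span reaches from the median; what the margin covers is the shift's spread among the counted steps, not the error of either level.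

For this step the rule yields -49.1 kcal/mol less 2.4 kcal/mol, that is -51.5 kcal/mol; the calculation at ωB97M-V/def2-TZVP has -52.3 kcal/mol, a gap of 0.8 kcal/mol, inside the margin.

How often such an estimate holds was counted on some computed cases of the class; for further cases it may hold less often.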